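Student: If a paper quotes a barrier for this rearrangement, how does that number depend on the level it was taken at?

Tutor: Let us begin with the molecule as drawn, `CC(O)[NH:3][O:6][CH2:1]O`. The nitrogen N3 carries one hydrogen, the oxygen O6, and a carbon that bears a methyl group and a hydroxyl group. O6 links N3 to the methylene carbon C1, and C1 holds a hydroxyl group of its own. In the product, `C[C@H](O)[N@@H+:3]([O-:6])[CH2:1]O`, that hydroxymethyl group sits on nitrogen. So two bonds change: C1-N3 forms, and C1-O6 breaks. The nitrogen-oxygen link stays in place, N3 is drawn with a positive formal charge and four neighbours, and O6 is drawn with a negative formal charge and N3 as its only neighbour. C1 shifts from one atom to the atom next door.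

How high is the saddle point for such a shift, and how much energy separates the two ends of the path? The saddle point and the minima on both sides of it were optimised at B3LYP-D3(BJ)/def2-SVP; every other level is a single point on those structures. One convention before any energy: unless something else is named, an energy here is an electronic energy at B3LYP-D3(BJ)/def2-SVP in the gas phase, and a barrier is counted from the minimum at the reactant end of the path.

At the geometry's own level the calculation finds a barrier in electronic energy above the minimum at the reactant end of the path at B3LYP-D3(BJ)/def2-SVP in the gas phase that comes to 69.9 kcal/mol. Between the two minima it has a reaction energy in electronic energy between the minima at the two ends of the path at B3LYP-D3(BJ)/def2-SVP in the gas phase that comes to 16.3 kcal/mol.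

Now the other levels, one name after another. What does each give for the climb? Here is the whole row: on the geometries optimised at B3LYP-D3(BJ)/def2-SVP, the saddle point's and those of the minima on both sides, the barrier in electronic energy above the minimum at the reactant end of the path in the gas phase comes to 69.9 kcal/mol at B3LYP-D3(BJ)/def2-SVP, 70.5 kcal/mol at B3LYP/def2-SVP, 73.6 kcal/mol at M06-2X/def2-TZVP and 70.7 kcal/mol at ωB97M-V/def2-TZVP.

As for the shifts, in electronic energy in the gas phase, the change from B3LYP-D3(BJ)/def2-SVP to B3LYP/def2-SVP//B3LYP-D3(BJ)/def2-SVP moves the barrier, counted from the minimum at the reactant end of the path, by 0.7 kcal/mol, which counts as about the same. The next level brings a different functional and basis set, and in electronic energy in the gas phase, the change from B3LYP-D3(BJ)/def2-SVP to M06-2X/def2-TZVP//B3LYP-D3(BJ)/def2-SVP raises the barrier, counted from the minimum at the reactant end of the path, by 3.7 kcal/mol. For the remaining level, in electronic energy in the gas phase, the change from B3LYP-D3(BJ)/def2-SVP to ωB97M-V/def2-TZVP//B3LYP-D3(BJ)/def2-SVP moves the barrier, counted from the minimum at the reactant end of the path, by 0.9 kcal/mol, which counts as about the same.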